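Both sides of this step hold the same bonds, and the start and the end are drawn alike. I begin with the molecule: `[O:7]=[c:2]1[n:9]([c:3]2[n:5]cc(cc2[nH]1)C(=O)O)-[c:8]1[c:4]([F:1])ccc[cH:10]1`. A five-membered ring with a carbonyl at C2 is fused to a six-membered ring that holds the ring nitrogen N5 and a carboxylic acid. N9 of the five-membered ring carries a fluorinated benzene ring through C8. The structures and energies rest on a neural network potential, OrbMol v2. I look for what can move, and my eye stops at the single bond N9-C8, which joins the fused core to the benzene ring. The motion is a turn around the bond that joins two aromatic rings, through the plane. Each ring presents two unlike flanks to the other. Around N9-C8, C4 bears a fluorine, C10 bears a hydrogen, C3 belongs to a fused ring and C2 bears a carbonyl oxygen. Now I pair those flanks as the ring turns. Going through the plane brings C3 past C10 and C2 past C4. That gives me two contacts to watch, one from N5 to H10 and one from O7 to F1. The drawing leaves me with questions. How far from the plane do the rings sit at the start? How tight do the two contacts get? Do the bond N9-C8 and the angle at C8 give way? What does the passage cost, and does either end come out ahead? I take the shape first. The twist about N9-C8 is about 60° in the starting form, 0° at the top of the barrier and about 60° in the final form. The torsion angle C3-N9-C8-C4 measures 180° at the top of the barrier. At the top of the barrier, where C3 meets C10, N5···H10 is down to 2.01 Å. Where C2 passes C4, O7···F1 closes to 2.43 Å at the top of the barrier. N9-C8 is 1.45 Å at the top of the barrier, against 1.42 Å in the starting form and 1.42 Å in the final form. The angle N9-C8-C10 goes from 121° in the starting form to 119° at the top of the barrier and to 121° in the final form. The potential imitates ωB97M-V with def2-TZVPD. Now I turn to the energies. Gas-phase electronic energy is meant, measured from the starting form, where nothing else is named. I read a climb of 13.6 kcal/mol in electronic energy to the saddle point, and I also note a barrier of 14.2 kcal/mol in free energy at 298 K, low modes treated after Grimme. The path was followed from a single starting conformer. End minus start is 0.0 kcal/mol in electronic energy, too little to call one the lower. In free energy at 298 K, end minus start is 0.0 kcal/mol. Only this passage was computed, not the one that brings C3 past C4.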